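`C/[N+:3]([O-:8])=[CH:2]/C#N.CCS(=O)(=O)[C:7]#[N:6]`

We begin with the ring of five reacting atoms, C2, N3 and O8 from the one molecule and C7 and N6 from the other, in `C/[N+:3]([O-:8])=[CH:2]/C#N.CCS(=O)(=O)[C:7]#[N:6]>>CCS(=O)(=O)[C:7]1=[N:6][C@H:2](C#N)[N:3](C)[O:8]1`. As drawn, from left to right, this step is a 1,3-dipolar cycloaddition of a nitrone to a cyano group. N3 carries the formal plus charge and O8 the formal minus charge. Two bonds form, C2-N6 and O8-C7, and they close the ring. C2-N3, drawn double, drops to a single bond. N6-C7 is drawn triple on the left and double on the right.

Now, how high is the saddle point of this step? We have one saddle point, but what do we mean by its height: which kind of energy, and counted from where? We need a convention before we write anything down: what follows is electronic energy at ωB97M-V/def2-TZVP on geometries from B3LYP-D3(BJ)/def2-SVP in the gas phase, with each barrier counted from the separated molecules, wherever nothing else is named. Our first entry on the board is a barrier of 9.6 kcal/mol above the separated molecules, in electronic energy at ωB97M-V/def2-TZVP//B3LYP-D3(BJ)/def2-SVP in the gas phase.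

Let us walk through the kinds of energy, one at a time. With the zero-point term included, the entry is a barrier of 10.8 kcal/mol above the separated molecules, in electronic energy with zero-point energy at ωB97M-V/def2-TZVP//B3LYP-D3(BJ)/def2-SVP in the gas phase. The enthalpy of activation is the heat content of the saddle point minus that of the starting point, at constant pressure, with the zero-point and thermal terms included. For this step we write a barrier of 10.2 kcal/mol above the separated molecules, in enthalpy at ωB97M-V/def2-TZVP//B3LYP-D3(BJ)/def2-SVP in the gas phase. Free energy is next, and its first entry is a barrier of 23.8 kcal/mol above the separated molecules, in free energy (harmonic, 1 atm) at ωB97M-V/def2-TZVP//B3LYP-D3(BJ)/def2-SVP in the gas phase. The treatment of the low modes is the next thing to vary, and the board takes a barrier of 24.7 kcal/mol above the separated molecules, in free energy (low modes after Grimme, 1 atm) at ωB97M-V/def2-TZVP//B3LYP-D3(BJ)/def2-SVP in the gas phase. Then we turn to the standard state, with a barrier of 21.9 kcal/mol above the separated molecules, in free energy (harmonic, 1 M) at ωB97M-V/def2-TZVP//B3LYP-D3(BJ)/def2-SVP in the gas phase. The entry beside it is a barrier of 22.8 kcal/mol above the separated molecules, in free energy (low modes after Grimme, 1 M) at ωB97M-V/def2-TZVP//B3LYP-D3(BJ)/def2-SVP in the gas phase.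

Every one of these entries counts from the separated molecules. The two partners also form a complex, and that minimum is a starting point of its own. Taken from there, the climb comes out as a barrier of 19.7 kcal/mol above the complex of the two partners, in electronic energy at ωB97M-V/def2-TZVP//B3LYP-D3(BJ)/def2-SVP in the gas phase. The board also takes a barrier of 22.1 kcal/mol above the complex of the two partners, in free energy (harmonic, 1 M) at ωB97M-V/def2-TZVP//B3LYP-D3(BJ)/def2-SVP in the gas phase. How far apart do the two starting points lie? Counted from the complex of the two partners the barrier in electronic energy at B3LYP-D3(BJ)/def2-SVP in the gas phase is 13.7 kcal/mol higher than counted from the separated molecules. The depth of the complex is no sharp number here: in a double-zeta basis close partners borrow each other's basis functions, and that lowers both the complex and the transition state by a few kcal/mol against the separated molecules.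

Where does the step lead? It ends in the ring `CCS(=O)(=O)[C:7]1=[N:6][C@H:2](C#N)[N:3](C)[O:8]1`, with C7 joined to both O8 and N6 and with N3 carrying the methyl group. The calculation finds a reaction energy that comes to -17.4 kcal/mol between the minima at the two ends of the path, in electronic energy at ωB97M-V/def2-TZVP//B3LYP-D3(BJ)/def2-SVP in the gas phase. We write down a reaction energy that comes to -10.9 kcal/mol between the minima at the two ends of the path, in electronic energy at B3LYP-D3(BJ)/def2-SVP in the gas phase.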